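Problem. Two small molecules exchange a pair of hydrogen atoms: `N=[C:9]=[CH2:4].C/N=[CH:5]\[CH3:6]>>[H]/N=[CH:9]\[CH3:4].CN=[C:5]=[CH2:6]`. How high is the barrier, and which of the two new bonds to hydrogen, C9-H5 or C4-H6, is further along at the transition state? The convention for the answer: barriers are counted from the separate reactants, each as the data set optimised it on its own; unless something else is named they are given in electronic energy, in the gas phase, at B3LYP-D3/TZVP. The RGD1 data set gives the energies, at B3LYP-D3/TZVP; ours, on the set's geometries, are the bond orders and charges, at B3LYP-D3(BJ)/def2-SVP; the set assigned the saddle point to this reaction with a trained classifier, and it reports no path followed from it at a DFT level.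

Solution. Read the structures as drawn. The reactant `[CH3:6]/[CH:5]=N\C` carries H5 on the imine carbon C5 and H6 on the neighbouring methyl carbon C6. The other reactant, `[CH2:4]=[C:9]=N`, has two cumulated double bonds, with C9 in the middle and the methylene carbon C4 on the outside. On the product side the former H5 sits on C9 and the former H6 sits on C4. Four bonds to hydrogen are therefore in play. C5-H5 breaks and C6-H6 breaks in the one molecule. C9-H5 forms and C4-H6 forms in the other. What is left of the imine is `[CH2:6]=[C:5]=NC`, where C6-C5 rises to a double bond. The partner becomes `[H]/N=[CH:9]\[CH3:4]`, where C4-C9 drops to a single bond. At the transition state the atoms C5, H5, C9, C4, H6 and C6 make up a ring of six.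

What would one expect from the structures alone? The forecaster reasoned that the two sides differ only in which nitrogen bears the methyl group, so that the step should cost or yield almost nothing in energy. It reasoned that each hydrogen should then sit near the middle between its two carbons. The forecaster thought that both hydrogens come off carbon unwillingly, one from a fairly strong imine carbon-hydrogen bond and one from a methyl group that it mistook for unactivated (this methyl is in fact α to the C=N bond). It expected a demanding step for that reason. For H5 the forecaster pictured the breaking bond as slightly tighter than the forming one, because the imine carbon should grip its hydrogen firmly.

Now the energies. For the balance of the two sides the calculation gives a -1.9 kcal/mol reaction energy in electronic energy at B3LYP-D3/TZVP in the gas phase (between the molecules of the two sides, each as the data set optimised it on its own). For the climb it gives a 63.6 kcal/mol barrier in electronic energy at B3LYP-D3/TZVP in the gas phase (above the separate reactants, each as the data set optimised it on its own). On the barrier: the blind forecast of 42.0 kcal/mol for the barrier in electronic energy at B3LYP-D3/TZVP in the gas phase (above the separate reactants, each as the data set optimised it on its own) came out 21.6 kcal/mol too low. For the way back the calculation gives a 65.4 kcal/mol reverse barrier in electronic energy at B3LYP-D3/TZVP in the gas phase (above the separate products, each as the data set optimised it on its own).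

Next, where do the hydrogens sit in the ring? The calculated saddle point shows lengths of 1.40 Å for C4-H6 and 1.35 Å for C9-H5 and 1.40 Å for C6-H6 and 1.35 Å for C5-H5 at the transition state. On the forming bond of H5: the forecast of 1.42 Å for C9-H5 came out 0.07 Å too long, which counts as a hit. On its breaking bond: the forecast of 1.38 Å for C5-H5 came out 0.03 Å too long, which counts as a hit.

Last, how far has each bond changed? A word on the measure: the bond orders are of Wiberg's kind, in the IAO basis and the charges are IAO charges, at B3LYP-D3(BJ)/def2-SVP on the data set's geometries. On the two new bonds, the calculation finds that the bond order of C4-H6 at the transition state, 0.47, and that of C9-H5, 0.45, are about the same. On their share of the change: C4-H6 stands at 49% of its change in bond order at the transition state, and C9-H5 stands at 49% of its change in bond order. For all four bonds to hydrogen the calculation finds that at the transition state, C4-H6, C9-H5, C6-H6 and C5-H5 are about equally far along. The two carbon-carbon bonds of the ring show a C6-C5 bond order of 1.28 at the transition state and a C4-C9 bond order of 1.29.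

Answer: a barrier of 63.6 kcal/mol in electronic energy at B3LYP-D3/TZVP in the gas phase (above the separate reactants, each as the data set optimised it on its own); C9-H5 and C4-H6 equally far along at the transition state.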